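Which groups sit on the reacting atoms, and which only next to them? The drawing of the trifluoromethyl member answers that before any calculation: `FC(F)(F)[C:3]([CH:2]=[CH2:5])=[CH2:1].O=C1C=C(Br)C(=O)[CH:7]=[CH:8]1>>O=C1C=C(Br)C(=O)[C@H:7]2[CH2:5][CH:2]=[C:3](C(F)(F)F)[CH2:1][C@@H:8]12`. In the diene `[CH2:5]=[CH:2][C:3](=[CH2:1])C(F)(F)F` the carbons run C1, C3, C2, C5, and both ends, C1 and C5, are bare methylene carbons. In the dienophile `O=C1[CH:8]=[CH:7]C(=O)C(Br)=C1`, C7 and C8 each carry one hydrogen, and each is bonded to a carbonyl carbon of the ring. The bromine stands on the ring's other double bond, on the carbon beside the carbonyl that C7 is bonded to. Two bonds form, C5-C7 and C1-C8, and the reacting atoms make a ring of six at the transition state. C2-C3 rises to a double bond, while C5-C2, C3-C1 and C7-C8 each drop to a single bond.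

What differs, then? Only the group on C3. The other dienes are `[CH2:5]=[CH:2][C:3](=[CH2:1])F` with fluoro, `[CH2:5]=[CH:2][C:3](=[CH2:1])Cl` with chloro and `[CH2:5]=[CH:2][C:3](=[CH2:1])C` with methyl. C3 forms neither new bond: it is joined directly to C1 and reaches C5 through C2. Fluoro and chloro attach to C3 by a halogen atom, trifluoromethyl and methyl by a carbon atom.

What could be foreseen from these drawings? The forecaster reasoned that the quinone was strongly electron-poor and that the barrier would depend on how well the diene could push electron density into it. The methyl group was expected to act as a mild donor and to give the lowest barrier. The forecaster expected the trifluoromethyl group to deplete the diene and to give the clearly highest barrier. The two halogens should fall between these, each combining lone-pair donation with inductive withdrawal. Fluorine was expected to withdraw very strongly and to hold its lone pairs tightly. The forecaster thought that chlorine would withdraw less strongly and would be far more polarizable. The forecaster concluded that the chloro diene would lie below the fluoro diene.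

A sceptic wants the barriers themselves, and their terms fixed beforehand. The setting, unless another is named: electronic energy, ωB97M-V/def2-TZVP//B3LYP-D3(BJ)/def2-SVP, the gas phase; a barrier is measured from the separated molecules. How high, then, is each barrier? The blind forecast that the barriers would rise in the order the methyl member, the chloro member, the fluoro member and the trifluoromethyl member does not hold: in rising order of the barrier in electronic energy above the separated molecules at ωB97M-V/def2-TZVP//B3LYP-D3(BJ)/def2-SVP in the gas phase: the methyl member, 11.7 kcal/mol, and the trifluoromethyl member, 11.7 kcal/mol, about the same; the chloro member, 13.0 kcal/mol; the fluoro member, 14.2 kcal/mol. Across the series the calculation finds a range of 2.5 kcal/mol between the lowest and the highest value of the barrier in electronic energy above the separated molecules at ωB97M-V/def2-TZVP//B3LYP-D3(BJ)/def2-SVP in the gas phase in the series.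

Does anything else differ from member to member? The plain thing to ask about is the reaction energy. In rising order of the reaction energy in electronic energy between the separate, relaxed molecules of the two sides at ωB97M-V/def2-TZVP//B3LYP-D3(BJ)/def2-SVP in the gas phase: the trifluoromethyl member, -47.7 kcal/mol; the methyl member, -46.0 kcal/mol, and the chloro member, -45.9 kcal/mol, and the fluoro member, -45.1 kcal/mol, about the same.

What of the transition state itself? Two kinds of quantity need defining here. Bond orders are Wiberg bond orders in the IAO basis and charges are IAO charges, at B3LYP-D3(BJ)/def2-SVP. The transition state is early in all four members.

Are the two new bonds alike there? Begin with the two members that have carbon on C3. C1-C8 at the transition state of the methyl member, 2.20 Å, is shorter than C5-C7, 2.29 Å; at the transition state of the methyl member, C1-C8 and C5-C7 are about equally far along. C5-C7 at the transition state of the trifluoromethyl member, 2.27 Å, is longer than C1-C8, 2.23 Å; at the transition state of the trifluoromethyl member, C1-C8 and C5-C7 are about equally far along. The two halogen members have distances of their own. C1-C8 at the transition state of the fluoro member, 2.20 Å, is shorter than C5-C7, 2.27 Å, and C1-C8 at the transition state of the chloro member, 2.21 Å, is shorter than C5-C7, 2.28 Å.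

One quantity remains: the charge on C1, the methylene end bonded directly to C3. In rising order of the charge on C1 at the transition state: the fluoro member, -0.28 e; the chloro member, -0.25 e, and the methyl member, -0.24 e, and the trifluoromethyl member, -0.23 e, about the same.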